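The forecaster's first thought, as I retell it: it pictured a fragmentation in which the hydrogen shift and the carbon-carbon cleavage would go in one event. I start where it started, with `CO[C:3](=[O:6])[CH2:8][NH:9]C`.

I read the structure. N9 carries H9 and a methyl group. N9 is bonded to C8, a methylene carbon. C8 is bonded to C3, the ester carbon. C3 carries O6 and a methoxy group. The products are `C[O+]=[C-:3][OH:6]` and `C[N:9]=[CH2:8]`.

I list what must happen. O6-H9 forms. C8-C3 breaks. N9-H9 breaks. The drawn N9-C8 bond rises to a double bond. The drawn C3-O6 bond drops to a single bond. The drawn bond from C3 to the methoxy oxygen rises to a double bond. I count the ring of reacting atoms: H9, N9, C8, C3, O6. Five atoms.

Now the reasoning of the forecaster. It reasoned that leaving C3 as a divalent carbon should be very costly. The forecaster argued that the carbonyl pi bond would be given up, and that the two oxygen lone pairs would repay only part of it. It thought the nitrogen lone pair would help build the imine, but it expected nothing to make up for the carbene. The forecaster held that the five-membered ring would force a bent hydrogen transfer, and it expected that to add to the cost. The forecaster concluded that the barrier should be very high. With so costly a product, it expected a transition state that would look like the products. The carbon-carbon bond should then be stretched beyond normal bonding. The hydrogen should already sit closer to oxygen than to nitrogen, with an oxygen-hydrogen distance that would exceed a normal hydroxyl bond only slightly.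

I turn to the geometry. I need the starting lengths. The calculation gives C8-C3 at 1.53 Å at the reactant end of the path and N9-H9 at 1.02 Å. At the saddle point it gives O6-H9 at 1.13 Å and C8-C3 at 2.34 Å and N9-H9 at 1.39 Å at the transition state. For reference, the finished hydroxyl bond appears as O6-H9 at 1.01 Å at the product end of the path.

How is the path laid out? By the calculation, the path has a single stage. For the hydrogen, along the path N9-H9 and O6-H9 change together.

Next I ask how far each bond has gone. A convention comes in here: the charges are IAO charges and the bond orders are of Wiberg's kind, in the IAO basis, at B3LYP-D3(BJ)/def2-SVP. The calculation finds O6-H9 with a bond order of 0.51 at the transition state, C8-C3 with a bond order of 0.29 and N9-H9 with a bond order of 0.34. In terms of progress, O6-H9 has made 76% of its change in bond order, and N9-H9 has made 78% of its change in bond order. For the carbon-carbon bond, C8-C3 has made 71% of its change in bond order. As an average, the three forming and breaking bonds have made 75% of their change in bond order on average. Two of the bonds that change order are found as C3-O6 with a bond order of 1.46 and N9-C8 with a bond order of 1.62.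

What of the carbon that is left divalent? The calculation puts a charge of 0.49 e on C3 at the reactant end of the path and a charge of 0.17 e on C3 at the transition state.

Now the energies. One convention: barriers are counted from the minimum at the reactant end of the path; unless something else is named they are given in electronic energy, in the gas phase, at M06-2X/def2-TZVP//B3LYP-D3(BJ)/def2-SVP. The calculation gives a barrier of 68.1 kcal/mol in electronic energy above the minimum at the reactant end of the path at M06-2X/def2-TZVP//B3LYP-D3(BJ)/def2-SVP in the gas phase. Across the whole step it gives a reaction energy of 56.7 kcal/mol in electronic energy between the minima at the two ends of the path at M06-2X/def2-TZVP//B3LYP-D3(BJ)/def2-SVP in the gas phase.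

I go through the guesses one by one. On the height: the blind forecast of 70.0 kcal/mol for the barrier in electronic energy above the minimum at the reactant end of the path at M06-2X/def2-TZVP//B3LYP-D3(BJ)/def2-SVP in the gas phase came out 1.9 kcal/mol too high, which counts as a hit. On the new bond to hydrogen: the blind forecast of 1.25 Å for O6-H9 at the transition state came out 0.12 Å too long, which counts as a hit. On the carbon-carbon bond: the forecast of 2.05 Å for C8-C3 came out 0.29 Å too short. On the place of the saddle point along the path: the blind forecast that the transition state would be late holds: the transition state is late.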